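A methyl group, a hydrogen and an oxide oxygen sit on the reacting nitrogen in `[H]/N=C(/C)[N@H+:3]([O-:8])[CH3:1]>>[H]/N=C(/C)[NH:3][O:8][CH3:1]`. Sorted by what happens to the bonds, this step stands with steps that start from one molecule, from a public data set, recomputed at one level, in which likewise a carbon-oxygen bond forms and a carbon-nitrogen bond breaks. The class takes in which changing bonds share an atom and leaves out all else in a structure; in size the members go up to 10 non-hydrogen atoms.

The reactant `[H]/N=C(/C)[N@@H+:3]([CH3:1])[O-:8]` is one overall neutral molecule, an amine oxide whose nitrogen bears a hydrogen. N3 has a formal positive charge: its neighbours are the methyl carbon C1, the oxygen O8, that hydrogen, and a carbon of the side chain. This side-chain carbon bears another methyl group and a double bond to a nitrogen with one hydrogen. O8 has a formal negative charge and one bond, to N3. C1 carries three hydrogens, and N3 is its one neighbour among the non-hydrogen atoms. The two changing bonds meet at C1: C1-N3 breaks and C1-O8 forms in the same step. What is new in the product `[H]/N=C(/C)[NH:3][O:8][CH3:1]` is the C1-O8 bond: O8 is now a methoxy oxygen, joined to N3 and C1, with no formal charge. N3 now has no formal charge, and its neighbours are O8, its hydrogen and the side-chain carbon.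

In this class one molecule passes through the saddle point; level, geometries and harmonic frequencies: B3LYP-D3(BJ)/def2-SVP; an ideal gas, 298.15 K, 1 atm; barriers count from the minimum at the reactant end of the path. A Gibbs free energy of activation adds to the electronic barrier the changes in zero-point energy, thermal enthalpy and, times minus the temperature, entropy. A correction of -2.4 kcal/mol leads from this step's barrier of 56.4 kcal/mol in electronic energy to 54.0 kcal/mol in free energy. By itself the entropy term is -0.6 kcal/mol: on one molecule's way to the saddle point, translation and nearly all rotation stay as they were. 137 of this class's steps give a median correction of -2.3 kcal/mol; their middle four fifths span -3.4 kcal/mol to -0.6 kcal/mol; the step told here lies inside that range. An estimate for a further step of the class: its electronic barrier with 2.3 kcal/mol taken off, give or take 1.7 kcal/mol; at least four counted steps in five bear that out. Here: 56.4 kcal/mol less 2.3 kcal/mol leaves 54.1 kcal/mol, against 54.0 kcal/mol computed: 0.1 kcal/mol apart, inside the margin.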